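`N#Cc1cccc([N+:8](=[CH2:7])[CH-:10]/[CH:1]=[CH:3]\[CH3:2])c1`

Let us begin with what the left-hand structure carries on its reacting atoms. N8 has a positive formal charge and bears an aryl ring with a cyano group on it. N8 is double-bonded to the methylene carbon C7 and single-bonded to C10, which has the negative formal charge. C10 is joined to the vinyl carbons C1 and C3, and C3 carries the methyl carbon C2 with its hydrogen H2. Here is the whole step on the board: `N#Cc1cccc([N+:8](=[CH2:7])[CH-:10]/[CH:1]=[CH:3]\[CH3:2])c1>>N#Cc1cccc([N:8]([CH3:7])/[CH:10]=[CH:1]\[CH:3]=[CH2:2])c1`.

The step drawn here, read from left to right, is a [1,6] shift of hydrogen from a methyl group, cis to the dipole on the far carbon of the vinyl group, to the methylene end of a vinyl azomethine ylide, giving an N-methyl-1-aminodiene.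

Let us read the two sides against each other. The H2-C2 bond breaks and the H2-C7 bond forms. N8-C7 drops to a single bond, C1-C10 rises to a double bond, C3-C1 drops to a single bond and C2-C3 rises to a double bond. On the right, both formal charges are gone, and N8 carries a methyl group, the aryl ring and the diene chain.

The saddle point and the minima on both sides were optimised at B3LYP-D3(BJ)/def2-SVP, and M06-2X/def2-TZVP and PBE0-D3(BJ)/def2-SVP are single points on those structures. That leaves two questions for us. How high is the barrier at each of these levels? And how large is the shift from the geometry's own level to each of the others?

We need a convention before any energy: energies are given in electronic energy at B3LYP-D3(BJ)/def2-SVP in the gas phase and a barrier is counted from the reactant at its lowest located minimum, unless something else is named. Moving H2 from C2 to C7 takes a 5.1 kcal/mol barrier in electronic energy above the reactant at its lowest located minimum at B3LYP-D3(BJ)/def2-SVP in the gas phase. The first single point gives a 7.8 kcal/mol barrier in electronic energy above the reactant at its lowest located minimum at M06-2X/def2-TZVP//B3LYP-D3(BJ)/def2-SVP in the gas phase. The second single point comes out at a 3.6 kcal/mol barrier in electronic energy above the reactant at its lowest located minimum at PBE0-D3(BJ)/def2-SVP//B3LYP-D3(BJ)/def2-SVP in the gas phase.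

Now for the two ends of the step. At the geometry's own level, we find a reaction energy that comes to -26.9 kcal/mol in electronic energy between the reactant and the product, each at its lowest located minimum at B3LYP-D3(BJ)/def2-SVP in the gas phase. The first single point has a reaction energy that comes to -30.2 kcal/mol in electronic energy between the reactant and the product, each at its lowest located minimum at M06-2X/def2-TZVP//B3LYP-D3(BJ)/def2-SVP in the gas phase. The second has a reaction energy that comes to -27.4 kcal/mol in electronic energy between the reactant and the product, each at its lowest located minimum at PBE0-D3(BJ)/def2-SVP//B3LYP-D3(BJ)/def2-SVP in the gas phase.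

We return to the barrier and set each single point beside the geometry's own level, in the same order. Going from B3LYP-D3(BJ)/def2-SVP to M06-2X/def2-TZVP//B3LYP-D3(BJ)/def2-SVP, in electronic energy in the gas phase, raises the barrier, counted from the reactant at its lowest located minimum, by 2.7 kcal/mol. For the second single point, going from B3LYP-D3(BJ)/def2-SVP to PBE0-D3(BJ)/def2-SVP//B3LYP-D3(BJ)/def2-SVP, in electronic energy in the gas phase, lowers the barrier, counted from the reactant at its lowest located minimum, by 1.5 kcal/mol.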